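`CO[C-:3]([CH:2]=[CH2:8])[N+:5]#[C:6]C>>CO[C:3]1=[CH:2][CH2:8][C:6](C)=[N:5]1`

`C[C:6]#[N+:5][C-:3](c1cccc(C#N)c1)[CH:2]=[CH2:8]>>C[C:6]1=[N:5][C:3](c2cccc(C#N)c2)=[CH:2][CH2:8]1`

Read from left to right, both reactions drawn here are of one class: each is a 1,5-electrocyclisation of a C-vinyl nitrile ylide.

The methoxy member and the 3-cyanophenyl member share the same reacting chain: the terminal methylene carbon C8 is double-bonded to C2, C2 is joined to C3, C3 to N5, and N5 is triple-bonded to C6, which carries a methyl group. Each reactant is drawn with a negative formal charge on C3 and a positive one on N5. In both reactions one new bond forms, C6-C8, and it closes a five-membered ring of C3, C2, C8, C6 and N5; no bond breaks. C3-C2 rises to a double bond and C2-C8 drops to a single bond, while the triple bond between C6 and N5 is drawn as a double bond in the product. The one group that is changed stands on C3: a methoxy group, bonded through oxygen, in the methoxy member, and in the 3-cyanophenyl member a benzene ring with a cyano group at its meta position. C3 belongs to the new ring but is neither end of the new bond; N5 separates it from C6, and C2 separates it from C8. Each product is an uncharged five-membered ring with a methylene carbon at C8, a methyl group on C6 and the changed group on C3.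

The zero of both barriers is the reactant at its lowest located minimum; every barrier below is an electronic energy at B3LYP-D3(BJ)/def2-SVP; no structure is optimised anew in the solvent model: the geometries are the gas-phase ones; two barriers that lie 1.0 kcal/mol or less apart count as too close to call.

The methoxy member comes to a barrier of 10.1 kcal/mol in the gas phase, the 3-cyanophenyl member to one of 11.5 kcal/mol, a gap of 1.4 kcal/mol with the methoxy member as the lower.

For the methoxy member the barrier in a conductor-like polarizable continuum model of acetonitrile is 9.9 kcal/mol, for the 3-cyanophenyl member it is 11.2 kcal/mol, a gap of 1.3 kcal/mol with the methoxy member as the lower.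

The barriers move by -0.2 kcal/mol for the methoxy member and by -0.3 kcal/mol for the 3-cyanophenyl member between the gas phase and the conductor-like model of acetonitrile: the gap (the 3-cyanophenyl member's barrier less the methoxy member's) goes from +1.4 kcal/mol to +1.3 kcal/mol and so moves by 0.1 kcal/mol.

Among 112 counted pairs that 98 reactions of the class form, a single barrier moves by a median of 0.3 kcal/mol, the gap of a pair by a median of 0.3 kcal/mol, signs left aside; eight of ten gaps keep within 0.5 kcal/mol; of the 57 pairs whose gap is called in the gas phase, the order is kept in the conductor-like model of acetonitrile by 48, turned round by none and too close to call for 9; the count holds this pair too.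

Should a further pair of this class come up, the gap in the gas phase stands for the gap in the conductor-like model of acetonitrile, give or take 0.5 kcal/mol in eight cases of ten; against a gap's 0.3 kcal/mol, a barrier's own median move is 0.3 kcal/mol: no more; what is counted is how the change of medium carries through a pair, not the error of the continuum model.

The gap of this pair moves by 0.1 kcal/mol, which lies within the 0.5 kcal/mol of eight in ten; the methoxy member has the lower barrier in the gas phase and in the conductor-like model of acetonitrile alike: the order holds.

How often such an estimate holds was counted on some computed cases of the class; for further cases it may hold less often.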